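`CC(C)(C)[C:6]1=[C:4](c2ccco2)[C:9](=[O:1])[C:2](=[O:5])[O:3]1>>CC(C)(C)[C:6]([C:4](c1ccco1)=[C:9]=[O:1])=[O:3].[C-:2]#[O+:5]`

`CC(C)(C)[C:6]1=[C:4](F)[C:9](=[O:1])[C:2](=[O:5])[O:3]1>>CC(C)(C)[C:6]([C:4](F)=[C:9]=[O:1])=[O:3].[C-:2]#[O+:5]`

Each of the two reactions drawn here, read from left to right, is a loss of carbon monoxide from a furan-2,3-dione to an alpha-oxoketene.

The single change between the two structures is the group on C4: the 2-furyl member carries a furan ring there, attached through the ring carbon next to the furan oxygen, and the fluoro member carries a fluorine atom. The rest of the two reactants is the same. Each reactant holds a five-membered ring with one oxygen in it. Its atoms run from O3 through C2, C9 and C4 to C6 and back to O3, with a double bond between C4 and C6. C2 bears the carbonyl oxygen O5, C9 bears the carbonyl oxygen O1, and C6 bears a tert-butyl group.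

In both reactions two bonds break, O3-C2 and C2-C9, and these are the two ring bonds of C2. The ring opens, and C2 departs with O5 as carbon monoxide, with C2-O5 rising to a triple bond. In the remaining fragment, O3-C6 rises to a double bond, C4-C6 drops to a single bond, and C9-C4 rises to a double bond. C4, C9 and O1 then make up the ketene unit, and C6 is a ketone carbon between the tert-butyl group and C4.

The varied group therefore sits on an atom that keeps all three of its attachments, and that atom is bonded to C9, one end of the breaking bond C2-C9. In the organic product, the group stands on the central carbon C4, bonded to both the ketone carbon and the ketene carbon.

No lower barrier is named where the two lie within 1.0 kcal/mol; each structure is the one optimised in the gas phase, with the solvent model added by a single-point calculation; the two barriers have the same kind of zero: the reactant at its lowest located minimum; every barrier below is an electronic energy at B3LYP-D3(BJ)/def2-SVP.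

In the gas phase one finds a barrier of 34.8 kcal/mol for the 2-furyl member and of 32.9 kcal/mol for the fluoro member; the fluoro member's is the lower by 1.9 kcal/mol.

The barriers in a conductor-like polarizable continuum model of toluene are 36.0 kcal/mol for the 2-furyl member and 34.9 kcal/mol for the fluoro member, a gap of 1.1 kcal/mol with the fluoro member as the lower.

The change from the gas phase to the conductor-like model of toluene moves the 2-furyl member's barrier by +1.2 kcal/mol and the fluoro member's by +2.0 kcal/mol: the gap (the fluoro member's barrier less the 2-furyl member's) goes from -1.9 kcal/mol to -1.1 kcal/mol and so moves by 0.8 kcal/mol.

Taking the counted pairs of the class together, 345 pairs of 238 reactions, a barrier's move has a median size of 1.6 kcal/mol, a gap's move one of 0.2 kcal/mol, and eight of ten gaps move by no more than 0.5 kcal/mol; the order that is called in the gas phase, in 196 pairs, stands in the conductor-like model of toluene in 185, is turned round in none and is too close to call in 11; the count takes in this pair too.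

Where a further pair of the class comes in, the gap in the gas phase stands for the gap in the conductor-like model of toluene, give or take 0.5 kcal/mol in eight cases of ten; a barrier by itself moves by 1.6 kcal/mol in the median, at least twice as far as a gap (0.2 kcal/mol); what is counted is what the change of medium does to a pair's gap, not the error of the continuum model.

This pair's own move of the gap, 0.8 kcal/mol, lies beyond the 0.5 kcal/mol that covers eight cases of ten; the pair's order holds: the fluoro member has the lower barrier in the gas phase and in the conductor-like model of toluene.

How often such an estimate holds was counted on some computed cases of the class; for further cases it may hold less often.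

Outside that comparison, on the same geometries, the more reliable ωB97M-V/def2-TZVP gives gas-phase barriers of 31.5 kcal/mol for the 2-furyl member and 32.5 kcal/mol for the fluoro member. By those values the two barriers are too close to rank. In toluene, by the same solvent shifts as above, they become 32.7 kcal/mol for the 2-furyl member and 34.5 kcal/mol for the fluoro member, so there the 2-furyl member has the lower barrier, the reverse of the order found above.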